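The structure opens at a methyl ester: `[RhH:4]<-1(<-[P](C2CCCCC2)(C2CCCCC2)C2CCCCC2)(<-[C-]#[O+])(<-[CH:1](=[CH2:3]1)Cn1nnc(C(OC)=O)c1)<-[C-:5]#[O+]>>[Rh:4](<-[C-:5]#[O+])([C@H:1]([CH3:3])Cn1cc(nn1)C(=O)OC)(<-[C-]#[O+])<-[P](C1CCCCC1)(C1CCCCC1)C1CCCCC1`. The ester sits on a triazole ring, a ring nitrogen leads through a methylene group to C1, and C1-C3 is the alkene held side-on by Rh4, with H4 on the same metal. The step is a hydride shift from rhodium to the end carbon of a bound alkene. In the starting complex Rh4 carries tricyclohexylphosphine and two carbon monoxide ligands. The energies and structures come from a neural network potential named OrbMol v2. By the drawing, C3-H4 forms, and Rh4-H4 and Rh4-C3 break. The alkene starts turned across the bond from Rh4 to H4 and must line up on the way.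

The forecaster was given the kind of step, the drawing and a short note on the start, and no number, and pictured the alkene lying in the equatorial plane with the hydride roughly perpendicular to it. The metal was taken to push electrons strongly into the alkene, although the carbonyls competed for the same electrons. The forecaster reasoned that the alkene had to turn until C1, C3, Rh4 and H4 were nearly coplanar, which gave up some of that bonding and pushed the substituent toward the bulky phosphine, so much of the barrier was paid before any hydrogen moved. The transfer itself was judged easy, the rhodium-hydrogen bond being weak, and the forecaster settled on a moderate barrier, larger than for an already aligned alkene. The end was pictured as an alkyl with a lost coordination site, perhaps with a weak contact from the new methyl group, and that loss, together with the strain of the branched alkyl, pointed to a slightly uphill step. From this mildly endothermic picture the forecaster kept Rh4-H4 almost intact at the transition state and left C3-H4 long, with the hydrogen bridging; the reasoning here was mistaken, since by Hammond's postulate an uphill step points to a later transition state, not an earlier one.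

The geometries come first. Before the step Rh4-H4 is 1.56 Å, at the transition state 1.62 Å; for Rh4-H4 in the transition structure the forecast stood at 1.63 Å, 0.01 Å too long. C3-H4 passes from 1.57 Å in the transition structure to 1.09 Å after the step; the guess for C3-H4 at the saddle point, 1.70 Å, ended up 0.13 Å too long. At the saddle point Rh4-C3 reads 2.25 Å, and Rh4-C1 comes to 2.14 Å at the saddle. The angle Rh4-H4-C3 measures 90° in the transition state. C1-C3 moves from 1.40 Å through 1.43 Å at the transition state to 1.53 Å. Before the step Rh4-C5 is 1.92 Å, at the transition state 1.97 Å, after the step 1.88 Å. In the end structure a methyl group stands on C1, which is bonded to Rh4, and both carbonyls and the phosphine remain on the metal.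

The energies follow. OrbMol v2 imitates ωB97M-V/def2-TZVPD; a small network taught at that level on like steps corrected the electronic energies. Zero-point energy is missing from the electronic energies, while a hydrogen moves in this step. Numbers mean gas-phase electronic energy, counted from the starting minimum. The path climbs to a saddle point 19.0 kcal/mol above the start. One initial conformer stands behind the barrier. One arrangement of the ligands was computed. For the barrier the guess came to 12.0 kcal/mol, 7.0 kcal/mol too low. The step ends 6.5 kcal/mol below its start, and the end minimum faces a return barrier of 25.5 kcal/mol. On end minus start the forecaster said 4.0 kcal/mol, which is 10.5 kcal/mol too high.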